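The bonds that have to be broken in `C[Si](C)(C)Oc1ccc(-[c:5]2[n:7][s:6][c:2](=O)[o:8]2)s1>>C[Si](C)(C)Oc1ccc([C:5]#[N+:7][S-:6])s1.O=[C:2]=[O:8]` are C5-O8 and S6-C2, and no bond is made between atoms that were apart.

The step drawn here, read from left to right, is a loss of carbon dioxide from a 1,3,4-oxathiazol-2-one to a nitrile sulfide.

What is the reactant? Its reacting core is a five-membered ring of C5, N7, S6, C2 and O8. C2 lies between S6 and O8 and bears a carbonyl oxygen outside the ring. C5 lies between N7 and O8.

What sits at the reacting atoms? N7, S6 and O8 carry nothing outside the ring. The one substituent on the ring stands on C5: a thiophene ring, joined through one of the two carbons next to the thiophene sulfur. The other carbon next to that sulfur bears a trimethylsilyloxy group, bound through its oxygen.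

How do the two breaking bonds divide the ring? C5-O8 and S6-C2 are ring bonds that share no atom, so their loss cuts the ring into two pieces. One piece holds C5, N7 and S6 with the thiophene ring. The other holds C2 and O8 with the carbonyl oxygen. The nitrogen-sulfur bond of the ring stays.

What is new in the products? C5-N7 is a triple bond, N7 bears a formal positive charge, and S6 is a terminal atom with a formal negative charge. C2-O8 rises to a double bond, and C2 now has a double bond to each of its two oxygens.

On geometries from B3LYP-D3(BJ)/def2-SVP throughout: electronic energies in the gas phase, with barriers from the reactant at its lowest located minimum.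

At B3LYP/def2-SVP this step's barrier is 33.2 kcal/mol, at B3LYP-D3(BJ)/def2-SVP 33.0 kcal/mol: a move by -0.2 kcal/mol.

The 97 steps of its class computed alike show -0.2 kcal/mol in the median for that change, eight of ten between -0.4 kcal/mol and -0.1 kcal/mol: this step lies inside that span.

A small median move, -0.2 kcal/mol: on a next step of this class computed alike allow for 0.2 kcal/mol around the barrier at B3LYP/def2-SVP with the median added: so near the sum came to the barrier at B3LYP-D3(BJ)/def2-SVP in eight of ten or more of these steps.

For this step too the sum came within the allowance: 33.0 kcal/mol, 0.0 kcal/mol from its barrier at B3LYP-D3(BJ)/def2-SVP. B3LYP-D3(BJ)/def2-SVP puts this step's barrier too low: on the same geometries ωB97M-V/def2-TZVP gives 40.2 kcal/mol.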